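The bonds to be broken in `COC(=O)[C:8]1=[CH:5][C@@H:7]2[C@@H](c3cccs3)C[C@H:2]1[O:6][C:4]2=O>>COC(=O)[C:8]1=[CH:2]C[C@H](c2cccs2)[CH:7]=[CH:5]1.O=[C:4]=[O:6]` are C7-C4 and C2-O6, and no two atoms that stand apart in the reactant become joined. The reactant holds a carbon ring of six atoms. Going round it, one meets C8, C5, C7, a carbon bearing a thienyl group and one hydrogen, a methylene carbon, and C2, which closes the ring back to C8. The double bond of this ring lies between C8 and C5. C8 carries the methyl ester group, and C5 carries one hydrogen. A link of two atoms spans the ring from C2 to C7: C2 is joined to the oxygen O6, O6 to the carbonyl carbon C4, and C4 to C7. C2 and C7 each carry one hydrogen. The thienyl group stands on the ring carbon next to C7, and the methylene carbon stands next to C2. The link leaves as carbon dioxide, in which O6-C4 rises to a double bond. In the ring, C7-C5 rises to a double bond, C8-C2 rises to a double bond, and C5-C8 drops to a single bond. The new ring has two double bonds joined through C5-C8, and C2 and C7 now each bear one hydrogen and two ring neighbours.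

We have computed 57 reactions of this reaction's class ourselves and counted them into a card (a summary in numbers, counted over reactions of one class); as drawn, each of them is a retro-Diels-Alder loss of carbon dioxide from the bicyclic adduct of a 2-pyrone and an alkene; they all start from the adduct of 2-pyrone, methyl 2-pyrone-3-carboxylate or methyl 2-pyrone-5-carboxylate, and a monosubstituted alkene. The setting: electronic energy, ωB97M-V/def2-TZVP//B3LYP-D3(BJ)/def2-SVP, the gas phase; a barrier is measured from the minimum at the reactant end of the path. Half of the card's barriers lie under 38.5 kcal/mol, half over it; the middle eight tenths reach from 35.9 kcal/mol to 39.8 kcal/mol. As an estimate for a member left out, the median of the others has a mean absolute error of 1.1 kcal/mol; for 81% of the members it lies within two kcal/mol. The estimate for this reaction is 38.5 kcal/mol: the median of the members beside it. Calculated, this reaction's barrier is 38.1 kcal/mol. This reaction's barrier falls inside the span of eight of ten of the card's barriers. By 0.4 kcal/mol the estimate is too high: a miss smaller than the card's mean error, 1.1 kcal/mol. At the saddle point, the card has C7-C4 between 1.79 Å and 1.84 Å in eight of ten reactions and estimates 1.83 Å; calculated: 1.82 Å; the card has C2-O6 between 2.12 Å and 2.19 Å in eight of ten reactions and estimates 2.14 Å; calculated: 2.15 Å.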